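Let us put the reactant on the board, `C/[CH:3]=[CH:2]\[CH:8](C)[C:6](O)(O)[OH:9]`, and read what sits where. C6 carries three hydroxyl groups, and one of them is O9 with its hydrogen H9. C6 is bonded to C8, which bears a methyl group and is joined to C2. C2 and C3 share the cis double bond, and C3 ends in a methyl group. On the product side we draw `O[C:6](O)=[O:9]` and `C[CH2:3]/[CH:2]=[CH:8]\C`.

Now the bonds. C3-H9 forms. O9-H9 breaks, and C6-C8 breaks. C6-O9 rises to a double bond and C2-C8 rises to a double bond, while C3-C2 drops to a single bond. Counting round from C3 through C2, C8, C6, O9 and H9, we get the ring of six reacting atoms at the transition state.

What would one say from the drawing alone? The forecaster reasoned that the electrons should move round the ring in a single cyclic shift with one saddle and all three bonds in continuous motion, so that the path would run as a single stage. For the height, the forecaster argued that three oxygens on C6 should weaken its bond to C8 and that the new carbonyl group should cut the cost. It reasoned that the new internal alkene would help somewhat as well. Against this the forecaster thought that the ring arrangement and the passage of hydrogen from oxygen to carbon would keep the barrier from being small. On sequence, the forecaster pictured O9-H9 stretching first, and it expected C3-H9 to contract in response. The forecaster judged that bond making and bond breaking would weigh about equally on each side and that the step should be nearly thermoneutral or mildly downhill, so the saddle point was expected near the middle.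

Before we walk the path we fix our conventions: the level is B3LYP-D3(BJ)/def2-SVP in the gas phase and the energies are given in electronic energy, unless something else is named; a barrier is counted from the minimum at the reactant end of the path. And for the bonding, the charges are IAO charges and the bond orders are of Wiberg's kind, in the IAO basis.

We begin at the reactant end and look at where H9 stands between O9 and C3, and at the link from C6 to C8: at 2% of the stretch of the path in which the bonds change the electronic energy at B3LYP-D3(BJ)/def2-SVP in the gas phase is 10.1 kcal/mol above the minimum at the reactant end of the path, with C3-H9 at 1.94 Å (bond order 0.05), O9-H9 at 0.97 Å (0.79), C6-C8 at 1.64 Å (0.87).

Next we ask where the top is. In the calculation the transition state lies at 54% of the stretch of the path in which the bonds change. The blind forecast that the transition state would be central holds: judged by how far the bond changes have come, the transition state is central.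

How high is that top? The path's own profile shows a barrier in electronic energy above the minimum at the reactant end of the path at B3LYP-D3(BJ)/def2-SVP in the gas phase that comes to 38.2 kcal/mol. Beside it, on the same geometries, stands a barrier in electronic energy above the minimum at the reactant end of the path at ωB97M-V/def2-TZVP//B3LYP-D3(BJ)/def2-SVP in the gas phase that comes to 46.6 kcal/mol. As to the height, the blind forecast of 30.0 kcal/mol for the barrier in electronic energy above the minimum at the reactant end of the path at B3LYP-D3(BJ)/def2-SVP in the gas phase lies 8.2 kcal/mol under the calculated value.

Past the top we look again at the same three bonds, with H9 as the atom to watch: at 77% of the stretch of the path in which the bonds change the electronic energy at B3LYP-D3(BJ)/def2-SVP in the gas phase is 21.0 kcal/mol above the minimum at the reactant end of the path, with C3-H9 at 1.11 Å (bond order 0.79), O9-H9 at 1.65 Å (0.09), C6-C8 at 2.28 Å (0.13).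

What about the profile as a whole? The blind forecast that the path would run in one stage holds: the path runs in one stage.

That leaves the sequence of the two bonds to H9. The forecast that O9-H9 would change before C3-H9 along the path stays open: the calculation does not settle it.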